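The ring of atoms in which the bonds change has six members at the saddle point, and the reaction as drawn shows which atoms they are: `CO[C:5]([C:4](C)=[CH2:8])=[CH2:9].FC(F)C[CH:2]=[O:6]>>CO[C:5]1=[C:4](C)[CH2:8][C@H:2](CC(F)F)[O:6][CH2:9]1`. As drawn, from left to right, this step is a hetero-Diels-Alder reaction of a diene with a heterodienophile. In the diene, C8 and C4 share one double bond and C5 and C9 the other; C4 carries a methyl group and C5 a methoxy group. In the aldehyde, C2 and O6 share the double bond, and C2 carries a difluoroethyl chain. Reading around the ring gives C8, C4, C5, C9, O6 and C2. Two bonds form, C8-C2 and C9-O6, and they join the ends of the diene to the carbon and the oxygen of the aldehyde. C8-C4 and C5-C9 drop to single bonds, C2-O6 drops to a single bond, and C4-C5 rises to a double bond. The product is a six-membered ring with O6 between C2 and C9, a double bond between C4 and C5, and a stereocentre at C2. The transition state of this step is exo.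

The saddle point and the minima on both sides were optimised at B3LYP-D3(BJ)/def2-SVP in the gas phase; each other level below is a single point on those structures. How high is the barrier to this ring closure? What reaction energy stands beside it? And how far do these numbers differ from level to level?

Unless something else is named, barriers are counted from the separated molecules and given in electronic energy, in the gas phase, at B3LYP-D3(BJ)/def2-SVP. In the calculation, the step has a barrier that comes to 18.9 kcal/mol in electronic energy above the separated molecules at B3LYP-D3(BJ)/def2-SVP in the gas phase. Between its two sides stands a reaction energy that comes to -26.6 kcal/mol in electronic energy between the separate, relaxed molecules of the two sides at B3LYP-D3(BJ)/def2-SVP in the gas phase.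

The next single point keeps the name of the method and exchanges the basis set. It delivers a barrier that comes to 17.9 kcal/mol in electronic energy above the separated molecules at B3LYP-D3(BJ)/6-31G(d)//B3LYP-D3(BJ)/def2-SVP in the gas phase. Beside that barrier stands a reaction energy that comes to -26.7 kcal/mol in electronic energy between the separate, relaxed molecules of the two sides at B3LYP-D3(BJ)/6-31G(d)//B3LYP-D3(BJ)/def2-SVP in the gas phase. Set against B3LYP-D3(BJ)/def2-SVP, B3LYP-D3(BJ)/6-31G(d)//B3LYP-D3(BJ)/def2-SVP moves the barrier, counted from the separated molecules, by 1.0 kcal/mol: the two values count as about the same; both barriers are in electronic energy in the gas phase.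

Two other functionals remain, each with a basis set of its own. The first of them yields a barrier that comes to 21.3 kcal/mol in electronic energy above the separated molecules at PBE0-D3(BJ)/def2-TZVP//B3LYP-D3(BJ)/def2-SVP in the gas phase, and for the two sides of the step it yields a reaction energy that comes to -29.4 kcal/mol in electronic energy between the separate, relaxed molecules of the two sides at PBE0-D3(BJ)/def2-TZVP//B3LYP-D3(BJ)/def2-SVP in the gas phase. Set against B3LYP-D3(BJ)/def2-SVP, PBE0-D3(BJ)/def2-TZVP//B3LYP-D3(BJ)/def2-SVP raises the barrier, counted from the separated molecules, by 2.4 kcal/mol; both barriers are in electronic energy in the gas phase.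

The second of them yields a barrier that comes to 25.5 kcal/mol in electronic energy above the separated molecules at M06-2X/6-311+G(d,p)//B3LYP-D3(BJ)/def2-SVP in the gas phase, and for the two sides of the step it yields a reaction energy that comes to -27.4 kcal/mol in electronic energy between the separate, relaxed molecules of the two sides at M06-2X/6-311+G(d,p)//B3LYP-D3(BJ)/def2-SVP in the gas phase. Set against B3LYP-D3(BJ)/def2-SVP, M06-2X/6-311+G(d,p)//B3LYP-D3(BJ)/def2-SVP raises the barrier, counted from the separated molecules, by 6.6 kcal/mol; both barriers are in electronic energy in the gas phase.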